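`C=[C:4](N)[CH2:3][C:5](N)=[O:1]`

Amino groups sit on two of the four reacting atoms, C4 and C5, in the step `C=[C:4](N)[CH2:3][C:5](N)=[O:1]>>C=[C:4](N)[O:1][C:5](N)=[CH2:3]`. The bonds that change in this step: a carbon-oxygen bond forms, a carbon-carbon bond breaks, a carbon-carbon single bond becomes a double bond and a carbon-oxygen double bond becomes a single bond; the members of its class, steps that start from one molecule, drawn from two public data sets and recomputed here, share this pattern. Membership goes by the changing bonds and by which of them share an atom, not by what else the molecule bears; the largest member has 10 non-hydrogen atoms. The reactant `C=[C:4](N)[CH2:3][C:5](N)=[O:1]` is an open chain of four carbon atoms that ends in a primary amide group. C5 is the carbonyl carbon of that group: it carries an amino group, the doubly bonded oxygen O1 and the methylene carbon C3. C3 bears two hydrogens and stands between the carbonyl carbon and C4. C4 is an alkene carbon; beside C3 it carries the second amino group and a double bond to a terminal methylene carbon. In the drawing, O1 and C4 are joined only through C5 and C3. In the step, C4-O1 forms between the carbonyl oxygen and the alkene carbon, and C3-C4 breaks. C3-C5 rises to a double bond, and C5-O1 drops to a single bond. At the saddle point the reacting atoms C3, C4, C5 and O1 form a ring of four atoms. The product `C=[C:4](N)[O:1][C:5](=[CH2:3])N` is an open-chain ether: O1 links C4 and C5, each of which carries an amino group and a double bond to a terminal methylene carbon, and on C5 that carbon is C3. Both barriers count from the minimum at the reactant end of the path, at B3LYP-D3(BJ)/def2-SVP, with geometries and harmonic frequencies of that level, as an ideal gas at 298.15 K and 1 atm; in this class one molecule passes through the saddle point. The Gibbs free energy of activation is the electronic barrier plus the changes in zero-point energy and thermal enthalpy, plus the entropy term, which is minus the temperature times the change in entropy. This step has an electronic barrier of 89.6 kcal/mol; in free energy it stands at 86.1 kcal/mol: a correction of -3.5 kcal/mol. Counted over 244 of the class's steps, the correction has a median of -1.8 kcal/mol; the middle four fifths reach from -3.2 kcal/mol to -0.4 kcal/mol; the step told here lies under that range. Taking 1.8 kcal/mol off the electronic barrier of each of these steps gave the one in free energy to within 1.4 kcal/mol in at least four cases in five: the margin to keep. Here: 87.8 kcal/mol with the median correction, 86.1 kcal/mol by the calculation: 1.7 kcal/mol apart, outside the margin.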